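`O[CH:5]=[O:8].O=[C:10]1[O:4][CH:1]1[OH:3]`

Which bonds have to be made and broken among the named atoms C1, O3, O4, O8, C5, C10 and H3 can be read from the reaction as drawn, `O[CH:5]=[O:8].O=[C:10]1[O:4][CH:1]1[OH:3]>>O=[C:10]([O:4][CH:1]=[O:3])[CH:5](O)[OH:8]`. In this step, as in every member of its class, a carbon-carbon bond forms, a hydrogen-oxygen bond forms, a carbon-carbon bond breaks, a hydrogen-oxygen bond breaks, a carbon-oxygen single bond becomes a double bond and a carbon-oxygen double bond becomes a single bond; the members are steps that start from two molecules, all from a public data set and recomputed here. In the steps of one class the same bonds change and the same ones share an atom; the members have at most 10 non-hydrogen atoms. One partner is formic acid: C5 carries one hydrogen, a hydroxyl group and the doubly bonded O8. The other is a three-membered lactone whose ring consists of C10, O4 and C1. C10 is the carbonyl carbon of that ring, and C1 carries one hydrogen and the hydroxyl group O3-H3. The new carbon-carbon bond C5-C10 joins the carbon of the acid to the carbonyl carbon of the lactone. In the same step C10-C1 breaks, which opens the ring at the bond between its two carbons. H3 passes from O3 to O8: O3-H3 breaks and O8-H3 forms. C1-O3 rises to a double bond, and C5-O8 drops to a single bond. At the saddle point six of the seven named atoms form a ring, and the seventh lies outside it. The product is an open-chain anhydride: O4 links the formyl carbon C1 to the carbonyl carbon C10, and C10 bears C5, which now carries one hydrogen and two hydroxyl groups, one of them O8-H3. Electronic energies in the gas phase, barriers from the separated molecules; both levels on geometries from B3LYP-D3(BJ)/def2-SVP. This step's barrier reads 37.6 kcal/mol at B3LYP/def2-SVP and 32.8 kcal/mol at B3LYP-D3(BJ)/def2-SVP, a move by -4.8 kcal/mol. Its class, 119 steps computed alike, has a median of -6.4 kcal/mol for that change, with eight of ten from -8.1 kcal/mol to -5.0 kcal/mol: this step lies over the upper end of that span. Take the barrier at B3LYP/def2-SVP of a next step computed alike and add the median of its class; the barrier at B3LYP-D3(BJ)/def2-SVP should lie within 1.7 kcal/mol of that: the sum lay that near in eight of ten or more of the steps counted. Taken as it is, this step's barrier at B3LYP/def2-SVP misses the one at B3LYP-D3(BJ)/def2-SVP by 4.8 kcal/mol; adding the median gives 31.2 kcal/mol and leaves 1.6 kcal/mol: within the allowance; the allowance is the greater distance from the median to an end of the span, so a step past the end nearer the median may still lie within it. This step is one of the 119 steps counted.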